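Start with what you can read off the drawing: `[CH:2]#[N+:7][S-:5].COC(=O)[CH:4]=[CH2:8]>>COC(=O)[C@H:4]1[S:5][N:7]=[CH:2][CH2:8]1`. Look at the left-hand partner, a chain of three heavy atoms. C2 carries one hydrogen and is triply bonded to N7. N7 bears the formal plus charge, and S5 stands at the far end with the formal minus charge and no other neighbour. Now the second partner. Its double bond runs between C4 and C8. C4 carries one hydrogen and the methyl ester group, so the carbonyl carbon stands right next to a reacting atom. C8 is a methylene end with nothing else on it. You have a chain with two different ends and an alkene with two different ends. Which end goes to which? The product tells you: S5 ends up bonded to C4, the carbon with the ester group, and C2 ends up bonded to C8.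

Count the ring in the product: C4, S5, N7, C2, C8, five atoms, closed by two new bonds. What becomes of the multiple bonds of the partners? C2-N7, triple in the chain, drops to a double bond, and C8-C4 drops to a single bond. And the formal charges? The product as drawn has none: N7 has a single bond to S5 and a double bond to C2, and S5 has two single bonds. The ester group stays on C4 untouched, and the hydrogen on C2 stays where it was. No atom leaves, so everything in the two partners ends up in the one product. All of these changes belong to the same step, with one saddle point between the complex of the two partners and the product. How high is that saddle point?

No structure was relaxed in a solvent: each number there rests on single points at the gas-phase geometries and is set against the gas phase; energies are electronic, at B3LYP-D3(BJ)/def2-SVP, the barrier counted from the complex of the two partners; 0.5 kcal/mol or less counts as about the same. The calculation gives this step a barrier of 7.3 kcal/mol in the gas phase. Acetonitrile raises the barrier by 0.1 kcal/mol in the conductor-like model and lowers it by 0.3 kcal/mol in SMD: both count as about the same as in the gas phase. Toluene raises the barrier by 0.1 kcal/mol in the conductor-like model and lowers it by 0.2 kcal/mol in SMD: both count as about the same as in the gas phase. Acetonitrile and toluene leave the barrier about where the other does, 0.0 kcal/mol apart, both in the conductor-like model. The charges are IAO charges. The labelled atoms are C2, N7 and S5 of the chain and C4 and C8 of the alkene; at them C2-C8 and S5-C4 form, C2-N7 drops to a double bond and C8-C4 drops to a single bond. At the transition state the labelled atoms bear about as much charge, signs aside, as at the reactant end of the path. In every 100 steps computed alike whose labelled atoms bear about as much charge, signs aside, at the transition state, acetonitrile in the conductor-like model lowers the barrier in 55, raises it in 12 and leaves it about the same in 33: this step belongs to the 33 with about the same barrier; in SMD acetonitrile leaves this step's barrier about the same.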